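At the reactant end of the path, the bonds stand as drawn in the two molecules. One of them is `C1CC1[NH2+:1][BH3-:6]`: N1 carries a three-membered carbon ring, the hydrogen H1 and the boron B6, and B6 carries H6 along with two further hydrogens. N1 bears a formal positive charge and B6 a formal negative one. The other molecule is `CC(C)(Cl)[CH:5]=[O:8]`: C5 is double-bonded to O8 and joined to a carbon that holds a chlorine and two methyl groups. The reaction as drawn is `C1CC1[NH2+:1][BH3-:6].CC(C)(Cl)[CH:5]=[O:8]>>C1CC1[NH:1][BH2:6].CC(C)(Cl)[CH2:5][OH:8]`. As drawn, from left to right, this step is a transfer of two hydrogens from an amine borane to a carbonyl group.

Reading the two sides against each other, H1 moves from N1 to O8, and H6 moves from B6 to C5. So two bonds form, H1-O8 and H6-C5, and two break, H1-N1 and B6-H6. C5-O8 drops to a single bond. B6-N1 is drawn as a single bond on both sides, and the right-hand side shows N1 and B6 without formal charges. The drawing leaves open how these changes are spaced along the path, and for that the discussion must turn to the calculation. To follow the bonds, note that the charges are IAO charges and the bond orders are of Wiberg's kind, in the IAO basis. The level is B3LYP-D3(BJ)/def2-SVP in the gas phase, the energies are given in electronic energy and a barrier is counted from the complex of the two partners, unless something else is named.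

On the climb, the atoms to look at are H1 and H6: the point at 3% of the stretch of the path in which the bonds change has an electronic energy at B3LYP-D3(BJ)/def2-SVP in the gas phase of 5.1 kcal/mol above the complex of the two partners, with 1.78 Å for H1-O8 (bond order 0.08), 1.96 Å for H6-C5 (0.09), 1.04 Å for H1-N1 (0.81), 1.23 Å for B6-H6 (0.87).

Where on the path does the transition state lie? 39% of the stretch of the path in which the bonds change lies before the transition state. How high does it stand? The calculation gives a 7.9 kcal/mol barrier above the complex of the two partners, in electronic energy at B3LYP-D3(BJ)/def2-SVP in the gas phase. Beside it stands a 10.6 kcal/mol barrier above the complex of the two partners, in electronic energy at ωB97M-V/def2-TZVP//B3LYP-D3(BJ)/def2-SVP in the gas phase.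

How far have the four bonds come at that summit? Early or late is judged here by the bond orders: on average the four forming and breaking bonds have come 32% of their way at the transition state (early under 40%, late over 60%), which makes it early; the place on the way, in per cent of the stretch, is a second measure. Which of the two new bonds has come further there? At the transition state, H6-C5 is further along than H1-O8. And which of the two breaking bonds? At the transition state, H1-N1 is less advanced than B6-H6.

Do the bonds change together or one after the other? Along the path H1-O8 and H1-N1 change together. For the bonds around H1, H1-O8 reaches half of its change at 49% of the stretch of the path in which the bonds change, and H1-N1 reaches half of its change at 49% of that stretch. For the bonds around H6, B6-H6 reaches half of its change at 42% of that stretch, and H6-C5 reaches half of its change at 43% of that stretch. The path runs in one stage.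

Then the atoms to look at are once again H1 and H6: the point at 77% of the stretch of the path in which the bonds change has an electronic energy at B3LYP-D3(BJ)/def2-SVP in the gas phase of 9.1 kcal/mol below the complex of the two partners, with 0.98 Å for H1-O8 (bond order 0.76), 1.11 Å for H6-C5 (0.83), 1.75 Å for H1-N1 (0.12), 1.74 Å for B6-H6 (0.11).

The path goes on beyond the point at 77% of that stretch: the energy there is still 9.2 kcal/mol above the minimum at the product end of the path. For the step as drawn, the computed result is a reaction energy that comes to -18.3 kcal/mol between the minima at the two ends of the path, in electronic energy at B3LYP-D3(BJ)/def2-SVP in the gas phase.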